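The step to be read is `CCC[C:3]#[N+:6][S-:9].FC(F)(F)[C:4]#[CH:2]>>CCC[c:3]1[n:6][s:9][cH:2][c:4]1C(F)(F)F`, and the bonds it has to make are C3-C4 and S9-C2. Nothing in the drawn structures has to break outright. What changes besides is the bond order along two drawn triple bonds, C3-N6 and C4-C2, which appear in the product as bonds of the ring. On the left stands a nitrile sulfide, a chain of three atoms: C3 carries the propyl group and is triple-bonded to N6, N6 bears a formal positive charge, and S9 at the end of the chain bears a formal negative charge. Its partner is a terminal alkyne: C2 carries hydrogen and C4 carries the trifluoromethyl group. The chain supplies three ring atoms and the alkyne two, for a ring of five as drawn: C3, N6, S9, C2 and C4, an isothiazole. The two ends of the alkyne differ, and the drawn product records one pairing of them: C3 with C4, the carbon bearing the trifluoromethyl group, and S9 with C2, the carbon bearing hydrogen. In that product the propyl group on C3 and the trifluoromethyl group on C4 stand on adjacent ring atoms, sulfur is bonded to nitrogen and to C2, and C2 keeps its hydrogen. Both formal charges of the chain are gone from the drawn product. The question left for this step is the height of its saddle point.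

Energies are electronic, at B3LYP-D3(BJ)/def2-SVP; the barrier is counted from the complex of the two partners; each number in a solvent rests on single points at the gas-phase geometries and is set against the gas phase; 0.5 kcal/mol or less counts as about the same. For this step the calculation finds a barrier of 9.2 kcal/mol in the gas phase. The saddle point in question is the one on the way to joining C3 to C4 and S9 to C2 in the same step. In the conductor-like model acetonitrile raises the barrier by 1.1 kcal/mol and toluene raises it by 0.5 kcal/mol: the second counts as about the same as in the gas phase. In SMD acetonitrile raises the barrier by 1.3 kcal/mol and toluene raises it by 0.9 kcal/mol. The propyl and trifluoromethyl groups stand outside the ring as drawn. For each solvent the two continuum models, the conductor-like one and SMD, give barriers within 0.5 kcal/mol of each other. The charges are IAO charges. The labelled atoms are C3, N6 and S9 of the chain and C4 and C2 of the alkyne, and at them C3-C4 and S9-C2 form, with C3-N6 and C4-C2 drawn as triple bonds in the reactants and as ring bonds in the product. At the transition state the labelled atoms bear about as much charge, signs aside, as at the reactant end of the path. In every 100 steps computed alike whose labelled atoms bear about as much charge, signs aside, at the transition state, acetonitrile in the conductor-like model lowers the barrier in 51, raises it in 16 and leaves it about the same in 33: this step belongs to the 16 with the higher barrier; in SMD acetonitrile raises this step's barrier.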